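The reactant `C/[N:6]=[CH:1]\[C:3](N)=[C:4](C)C` is a chain of four reacting atoms: N6, C1, C3 and C4. N6 carries a methyl group and is drawn with a double bond to C1, which bears only a hydrogen. C3 carries an amino group and is drawn with a double bond to C4, which bears two methyl groups. In the product `C[N:6]1[C:4](C)(C)[C:3](N)=[CH:1]1` the two chain ends are joined, and the molecule is a ring of four atoms with the ring nitrogen still methylated and the two methyl groups on a saturated carbon. One bond forms, C4-N6. Along the chain, C3-C4 drops to a single bond, C3-C1 rises to a double bond, and C1-N6 drops to a single bond.

From the structures one would expect a thermal ring closure of a conjugated four-atom chain. The forecaster reasoned that the shift of the double bonds should accompany the one new bond, so that the path would run in a single stage with no intermediate. The forecaster argued that a delocalised chain would be traded for a small ring and that the reaction should therefore cost energy. The forecaster inferred that the transition state should then come late, with the ring almost closed. As for the height of the climb, the forecaster thought that the amino group on C3 would push electron density toward C4, and that the imine nitrogen would pull it. The forecaster concluded that this, along with the two methyl groups on C4, should make the closure easier than that of a plain hydrocarbon diene.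

Two conventions come before the numbers: what follows is electronic energy at B3LYP-D3(BJ)/def2-SVP in the gas phase wherever nothing else is named, with each barrier counted from the minimum at the reactant end of the path, and the bond orders are of Wiberg's kind, in the IAO basis. The quantity to watch along the path is the separation of the two chain ends. Near the reactant end of the bond-changing stretch the ends still stand apart: 3% into the stretch of the path in which the bonds change, the electronic energy at B3LYP-D3(BJ)/def2-SVP in the gas phase stands at 33.5 kcal/mol above the minimum at the reactant end of the path; C4-N6 is 2.67 Å long (bond order 0.10). Where on this stretch does the top of the profile lie? In the calculation, the transition state comes at 53% of the stretch of the path in which the bonds change, and C4-N6 reaches half of its change at 51% of that stretch. Regarding the position of the saddle point, the blind forecast that the transition state would be late does not hold: judged by how far the bond changes have come, the transition state is central. At that summit the computed profile has a barrier in electronic energy above the minimum at the reactant end of the path at B3LYP-D3(BJ)/def2-SVP in the gas phase that comes to 56.1 kcal/mol. A single-point energy on the same geometries yields a barrier in electronic energy above the minimum at the reactant end of the path at ωB97M-V/def2-TZVP//B3LYP-D3(BJ)/def2-SVP in the gas phase that comes to 58.6 kcal/mol. The blind forecast of 40.0 kcal/mol for the barrier in electronic energy above the minimum at the reactant end of the path at B3LYP-D3(BJ)/def2-SVP in the gas phase came out 16.1 kcal/mol too low. What remains is the product side, where the new ring bond is the thing to inspect: 98% into the stretch of the path in which the bonds change, the electronic energy at B3LYP-D3(BJ)/def2-SVP in the gas phase stands at 34.3 kcal/mol above the minimum at the reactant end of the path; C4-N6 is 1.69 Å long (bond order 0.88). On the shape of the profile as a whole, the blind forecast that the path would run in one stage holds: the path runs in one stage.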